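One would start at the oxygen on selenium and ask what it could reach. The reaction as drawn is `C[Se@@:7](=[O:4])[CH2:9][CH2:5]c1ccc(C#N)cc1>>C[Se:7][OH:4].N#Cc1ccc([CH:5]=[CH2:9])cc1`. As drawn, from left to right, this step is a selenoxide syn elimination.

Read the left side atom by atom. Se7 carries a methyl group, the oxygen O4 and the methylene carbon C9. C9 is joined to C5, and C5 carries the hydrogen H5 and a benzene ring with a cyano group in the para position. On the right side, O4 holds both Se7, now by a single bond instead of a double one, and the former H5 in one small molecule, and C5 and C9 are joined by a double bond in the other. One bond forms, H5-O4, and two break, H5-C5 and C9-Se7. The methyl group stays on selenium and the cyano group stays on the ring.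

The forecaster pictured O4 taking H5 from C5 in one cyclic shift, and it reasoned that C9-Se7 would break in that same movement. The forecaster reasoned that the carbon-selenium bond would be weak and that the oxygen would be strongly basic. It reasoned that the cyano group should make H5 easier to remove. The forecaster expected these features to help the climb, and it thought that the gas phase would offer no solvent to assist. For the saddle point, the forecaster expected both breaking bonds to be clearly stretched. The forecaster judged that H5 would sit between C5 and O4 there. It reasoned that bond breaking would be well along and that the products would not yet have formed. The forecaster concluded that the transition state would be central. It guessed a figure for the barrier and one for each of the two stretched bonds.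

Now to the computed structures, one bond at a time. Start with the bond that gives up the hydrogen. The optimised geometries have H5-C5 measuring 1.10 Å at the reactant end of the path and H5-C5 measuring 1.35 Å at the transition state. The forecast of 1.40 Å for H5-C5 came out 0.05 Å too long, which counts as a hit.

The bond to selenium comes next, and the path takes it from C9-Se7 measuring 2.01 Å at the reactant end of the path to C9-Se7 measuring 2.34 Å at the transition state. The forecast of 2.45 Å for C9-Se7 came out 0.11 Å too long, which counts as a hit.

On the receiving side, the oxygen holds the hydrogen at H5-O4 measuring 1.28 Å, and next comes H5-O4 measuring 0.97 Å at the product end of the path.

Lengths alone leave open how much bonding remains at the saddle point. Bond orders are Wiberg bond orders in the IAO basis and charges are IAO charges, at B3LYP-D3(BJ)/def2-SVP. The saddle point carries a bond order of 0.42 for H5-O4 at the transition state and a bond order of 0.46 for H5-C5. Beside them stand a bond order of 0.56 for C9-Se7 and a bond order of 1.26 for C5-C9. The bond order of C9-Se7 at the transition state, 0.56, is larger than that of H5-C5, 0.46.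

How far has each bond come? H5-O4 stands at 49% of its change in bond order at the transition state, and H5-C5 stands at 52% of its change in bond order. C9-Se7 stands at 33% of its change in bond order. The three forming and breaking bonds have made 45% of their change in bond order on average. The blind forecast that the transition state would be central holds: the transition state is central. H5-C5 and H5-O4 are about equally far along at the transition state, and along the path H5-C5 and H5-O4 change together. Along the path the bonds change in one stage.

The selenium-oxygen pair deserves a look as well, since those two atoms do the work on the left side of the drawing. The starting structure has Se7 with a charge of 1.08 e at the reactant end of the path and O4 with a charge of -0.88 e. At the saddle point the same pair shows Se7 with a charge of 0.80 e at the transition state and O4 with a charge of -0.71 e.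

That leaves the energy, the figure a chemist wants for planning. What follows is electronic energy at ωB97M-V/def2-TZVP on geometries from B3LYP-D3(BJ)/def2-SVP in the gas phase wherever nothing else is named, with each barrier counted from the reactant at its lowest located minimum. The two sides of the drawing differ by a 2.3 kcal/mol reaction energy in electronic energy between the separate, relaxed molecules of the two sides at ωB97M-V/def2-TZVP//B3LYP-D3(BJ)/def2-SVP in the gas phase. A surrounding medium is one thing to try: going from the gas phase to the SMD (solvation model based on density) continuum model of acetonitrile at B3LYP-D3(BJ)/def2-SVP, in electronic energy, moves the barrier, counted from the reactant at its lowest located minimum, by 0.5 kcal/mol, which counts as about the same. A second medium comes next: going from the gas phase to the SMD (solvation model based on density) continuum model of toluene at B3LYP-D3(BJ)/def2-SVP, in electronic energy, moves the barrier, counted from the reactant at its lowest located minimum, by 0.4 kcal/mol, which counts as about the same. Then the height of the climb itself, method by method: the barrier in electronic energy above the reactant at its lowest located minimum in the gas phase, always with the saddle point and the minima on both sides as optimised at B3LYP-D3(BJ)/def2-SVP, comes to 18.2 kcal/mol at B3LYP-D3(BJ)/def2-SVP, 19.1 kcal/mol at B3LYP/6-31G(d), 22.9 kcal/mol at M06-2X/6-31G(d), 22.6 kcal/mol at ωB97X-D/def2-SVP and 23.6 kcal/mol at ωB97M-V/def2-TZVP. The blind forecast of 22.0 kcal/mol for the barrier in electronic energy above the reactant at its lowest located minimum at ωB97M-V/def2-TZVP//B3LYP-D3(BJ)/def2-SVP in the gas phase came out 1.6 kcal/mol too low, which counts as a hit.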